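A: Take the methoxy member as drawn, `CO[C@@H]1[C@@H]([N+](=O)[O-])[C@:2]2(C)[N:4]=[N:3][C@H:5]1[N:8]=[N:6]2`. C2 carries a methyl group and C5 carries a hydrogen. These two bridgeheads are joined by three bridges: N4 and N3 in one, N6 and N8 in another, two carbons in the third. The carbon bonded to C2 bears the nitro group, and the carbon bonded to C5 bears the methoxy group.

B: What happens to that cage?

A: The reaction as drawn is `CO[C@@H]1[C@@H]([N+](=O)[O-])[C@:2]2(C)[N:4]=[N:3][C@H:5]1[N:8]=[N:6]2>>CO[C@@H]1[C@@H]([N+](=O)[O-])[C:2](C)=[N:4][N:3]=[CH:5]1.[N:8]#[N:6]`. C2-N6 and N8-C5 break, and N6 and N8 leave as dinitrogen. C2-N4 rises to a double bond, C5-N3 rises to a double bond, N6-N8 rises to a triple bond, and N3-N4 drops to a single bond. What remains is a six-membered ring, `CO[C@H]1C=NN=C(C)[C@@H]1[N+](=O)[O-]`.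

B: And what differs across the five members?

A: One place: the group on the carbon bonded to C5. The methyl group on C2, the hydrogen on C5 and the nitro group stay put in every member, and the labels of the reacting atoms stay as well. The varied group stands beside a reacting atom, on the two-carbon bridge, and never on C5 itself.

B: Can you sort the groups by what they attach through?

A: The methoxy group is bound through oxygen. The ethyl, cyclopropyl, isopropyl and trifluoromethyl groups are bound through carbon. Among those four, the attached carbon of the ethyl group has one other carbon on it, while the isopropyl and cyclopropyl groups have two, tied into a three-membered ring in the cyclopropyl case, `C[C@]12N=N[C@H](N=N1)[C@@H](C1CC1)[C@@H]2[N+](=O)[O-]`. The trifluoromethyl group, `C[C@]12N=N[C@H](N=N1)[C@@H](C(F)(F)F)[C@@H]2[N+](=O)[O-]`, has three fluorines there instead.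

B: Does a group on that neighbouring carbon reach the breaking bonds at all? How high is the climb for each member?

A: Unless something else is named, an energy here is an electronic energy at ωB97M-V/def2-TZVP on geometries from B3LYP-D3(BJ)/def2-SVP in the gas phase, and a barrier is counted from the reactant at its lowest located minimum. Set the methoxy group beside the ethyl group: the barrier in electronic energy above the reactant at its lowest located minimum at ωB97M-V/def2-TZVP//B3LYP-D3(BJ)/def2-SVP in the gas phase for the methoxy member, 12.2 kcal/mol, and that for the ethyl member, 11.9 kcal/mol, are about the same.

B: And the group with the three-membered ring?

A: The calculation arrives at an 11.9 kcal/mol barrier in electronic energy above the reactant at its lowest located minimum at ωB97M-V/def2-TZVP//B3LYP-D3(BJ)/def2-SVP in the gas phase for the cyclopropyl member. The remaining pair stands side by side: the barrier in electronic energy above the reactant at its lowest located minimum at ωB97M-V/def2-TZVP//B3LYP-D3(BJ)/def2-SVP in the gas phase for the isopropyl member, 11.2 kcal/mol, and that for the trifluoromethyl member, 11.1 kcal/mol, are about the same. All five span a range of 1.1 kcal/mol between the lowest and the highest value of the barrier in electronic energy above the reactant at its lowest located minimum at ωB97M-V/def2-TZVP//B3LYP-D3(BJ)/def2-SVP in the gas phase in the series.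

B: Which other quantity changes from member to member? Take the reaction energy.

A: The loss of dinitrogen comes out at a reaction energy for the methoxy member of -37.5 kcal/mol in electronic energy between the separate, relaxed molecules of the two sides at ωB97M-V/def2-TZVP//B3LYP-D3(BJ)/def2-SVP in the gas phase and a reaction energy for the ethyl member of -36.7 kcal/mol in electronic energy between the separate, relaxed molecules of the two sides at ωB97M-V/def2-TZVP//B3LYP-D3(BJ)/def2-SVP in the gas phase. Beside these stand a reaction energy for the cyclopropyl member of -37.4 kcal/mol in electronic energy between the separate, relaxed molecules of the two sides at ωB97M-V/def2-TZVP//B3LYP-D3(BJ)/def2-SVP in the gas phase and a reaction energy for the isopropyl member of -36.5 kcal/mol in electronic energy between the separate, relaxed molecules of the two sides at ωB97M-V/def2-TZVP//B3LYP-D3(BJ)/def2-SVP in the gas phase. The fifth entry is a reaction energy for the trifluoromethyl member of -37.7 kcal/mol in electronic energy between the separate, relaxed molecules of the two sides at ωB97M-V/def2-TZVP//B3LYP-D3(BJ)/def2-SVP in the gas phase.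

B: Now the transition state. What happens to the two breaking bonds in the methoxy member?

A: Bond orders are Wiberg bond orders in the IAO basis, at B3LYP-D3(BJ)/def2-SVP. C2-N6 stands at 44% of its change in bond order at the transition state of the methoxy member, and N8-C5 stands at 39% of its change in bond order.

B: And in the other four members?

A: C2-N6 and N8-C5 are about equally far along at the transition state of the ethyl member, and C2-N6 and N8-C5 are about equally far along at the transition state of the isopropyl member. C2-N6 and N8-C5 are about equally far along at the transition state of the cyclopropyl member, and at the transition state of the trifluoromethyl member, C2-N6 and N8-C5 are about equally far along.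

B: What does the average over the pair look like, for the oxygen-bound group and for the fluorinated one?

A: The two breaking bonds have made 41% of their change in bond order on average at the transition state of the methoxy member. The two breaking bonds have made 40% of their change in bond order on average at the transition state of the trifluoromethyl member.

B: How evenly do the two bonds change across the series?

A: The calculation has a synchronicity of 0.94 at the transition state of the methoxy member and a synchronicity of 0.95 at the transition state of the ethyl member. Alongside stand a synchronicity of 0.94 at the transition state of the cyclopropyl member, a synchronicity of 0.95 at the transition state of the isopropyl member and a synchronicity of 0.96 at the transition state of the trifluoromethyl member.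

B: What about a plain distance? Take N8-C5, the bond on the side of the varied group.

A: The optimised structures have N8-C5 measuring 1.77 Å at the transition state of the methoxy member and N8-C5 measuring 1.78 Å at the transition state of the ethyl member. Next come N8-C5 measuring 1.77 Å at the transition state of the cyclopropyl member, N8-C5 measuring 1.78 Å at the transition state of the isopropyl member and N8-C5 measuring 1.79 Å at the transition state of the trifluoromethyl member.

B: Where on the path does the saddle point lie?

A: The transition state is central in all five members.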